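How high is the barrier of the step `O=[N+]([O-])c1ccc([C:9]#[N+:6][CH2-:3])cc1.FC(F)(F)[C:1]#[CH:4]>>O=[N+]([O-])c1ccc([C:9]2=[N:6][CH2:3][CH:4]=[C:1]2C(F)(F)F)cc1`, where does it stand among the steps of its class, and what is to be allowed for on a next step?

C9 of the ylide `O=[N+]([O-])c1ccc([C:9]#[N+:6][CH2-:3])cc1` carries a para-nitrophenyl group, and C3, at the other end of the chain, is a methylene end with two hydrogens. In the alkyne `FC(F)(F)[C:1]#[CH:4]` a trifluoromethyl group sits on C1 and a single hydrogen on C4.

As drawn, from left to right, this step is a 1,3-dipolar cycloaddition of a nitrile ylide to an alkyne.

The ylide is a chain of three atoms, C9, N6 and C3. It is drawn with a triple bond from C9 to N6, a single bond from N6 to C3, a formal positive charge on N6 and a formal negative charge on C3. The alkyne has its triple bond between C1 and C4. Two bonds form, and each joins an end of the chain to an end of the alkyne: C9-C1 links the carbon with the aryl group to the carbon with the trifluoromethyl group, and C3-C4 links the methylene end to the carbon with the hydrogen. The triple bond C9-N6 drops to a double bond, and the triple bond C1-C4 drops to a double bond. What is new in the product `O=[N+]([O-])c1ccc([C:9]2=[N:6][CH2:3][CH:4]=[C:1]2C(F)(F)F)cc1` is a five-membered ring of C9, N6, C3, C4 and C1, in which N6 and C3 carry no formal charge and C3 is a methylene group between N6 and C4.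

The geometries come from B3LYP-D3(BJ)/def2-SVP; the barriers, electronic energies in the gas phase, count from the complex of the two partners. The barrier of this step: 5.7 kcal/mol at B3LYP/def2-SVP; 3.6 kcal/mol at B3LYP-D3(BJ)/def2-SVP; the move, -2.1 kcal/mol. Computed alike, 61 steps of its class show a median move of -1.7 kcal/mol; eight of ten of those steps lie between -2.8 kcal/mol and +0.2 kcal/mol: this step lies inside that span. The allowance is larger than the size of the class's median move, -1.7 kcal/mol, and carries more weight; on a next step computed alike the B3LYP/def2-SVP barrier and the class's median together estimate the barrier that B3LYP-D3(BJ)/def2-SVP would give, allowance 1.9 kcal/mol: of the steps counted, eight of ten or more bear that out. With no median added, this step's two barriers, 5.7 kcal/mol and 3.6 kcal/mol, are 2.1 kcal/mol apart; counting the median in, the sum is 4.0 kcal/mol, the distance 0.4 kcal/mol: within the allowance. The 61 steps counted include this step.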